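Two bonds have to be made in `CCC(=O)[C:8]#[N+:1][S-:5].N#CC[N:3]=[CH2:6]>>CCC(=O)[C:8]1=[N:1][S:5][N:3](CC#N)[CH2:6]1`: C8-C6 and S5-N3. None has to be broken outright.

The partner on the left is an ethyl ketone with C8 on its carbonyl carbon. C8 is triply bonded to N1, which carries a formal positive charge, and N1 is joined to S5, which carries a formal negative charge. That gives a chain of three atoms with C8 and S5 at its two ends. The partner on the right has a double bond between N3 and the methylene carbon C6, and N3 also carries a cyanomethyl group. The new bond from C8 goes to C6, and the new bond from S5 goes to N3.

The product as drawn holds a five-membered ring. In that ring N1 stands between C8 and S5 and forms no new bond of its own. C8-N1 is drawn there as a double bond, and C6-N3 drops to a single bond. The ketone group stays on C8, and the cyanomethyl group stays on N3.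

As drawn, from left to right, this step is a 1,3-dipolar cycloaddition of a nitrile sulfide to an imine. This way round is one of two ways in which these two partners could add; calculation alone does not settle which way such partners take in an experiment.

For the energies, unless something else is named, barriers are counted from the complex of the two partners and given in electronic energy, in the gas phase, at B3LYP-D3(BJ)/def2-SVP. For the bonds, by bond order is meant the Wiberg bond order in the IAO basis, by charge the IAO charge. The path runs in one stage.

The atoms to watch on this path are C8 and C6, and S5 and N3. Where do these two pairs stand at the opening of the stretch, and what has the energy come to there? Once 1% of the stretch of the path in which the bonds change lies behind, the electronic energy at B3LYP-D3(BJ)/def2-SVP in the gas phase has come to 7.0 kcal/mol above the complex of the two partners; C8-C6 measures 2.56 Å (bond order 0.06), S5-N3 measures 3.05 Å (0.04).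

Where on the path is the transition state? The transition state lies at 37% of the stretch of the path in which the bonds change.

How high does that transition state stand? For this step the calculation gives a 13.8 kcal/mol barrier in electronic energy above the complex of the two partners at B3LYP-D3(BJ)/def2-SVP in the gas phase. Beside it stands a 17.2 kcal/mol barrier in electronic energy above the complex of the two partners at ωB97M-V/def2-TZVP//B3LYP-D3(BJ)/def2-SVP in the gas phase.

How far have the two forming bonds come at the transition state? The two forming bonds have made 32% of their change in bond order at the transition state, on average: by that measure (under 40% early, over 60% late) it is early; where it lies on the way, in per cent of the stretch, is another measure.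

What lengths and bond orders do C8-C6 and S5-N3 show on the far side of the transition state, and where is the energy by then? Once 51% of the stretch of the path in which the bonds change lies behind, the electronic energy at B3LYP-D3(BJ)/def2-SVP in the gas phase has come to 9.4 kcal/mol above the complex of the two partners; C8-C6 measures 1.77 Å (bond order 0.69), S5-N3 measures 2.64 Å (0.44). From the point at 51% of that stretch the energy has 34.8 kcal/mol yet to fall to the minimum at the product end of the path. The step has a reaction energy that comes to -25.4 kcal/mol in electronic energy between the minima at the two ends of the path at B3LYP-D3(BJ)/def2-SVP in the gas phase. This step's reaction energy is better taken from ωB97M-V/def2-TZVP, which on the same geometries gives -37.2 kcal/mol.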